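How high is the barrier of `C=C[C:5]([CH:3]=[CH2:1])=[O:4].C1C[CH:8]=[CH:7]1>>C=C[C:5]1=[CH:3][CH2:1][C@H:7]2CC[C@H:8]2[O:4]1`, and how far does that figure differ from one calculation to the next?

Let us take it slowly, beginning with the ring of atoms in which the bonds change. At the saddle point six reacting atoms form a ring, running C1, C3, C5, O4, C8, C7, and the transition state is exo. Four of these atoms come from the ketone. O4 is the carbonyl oxygen, C5 the carbonyl carbon, C3 the vinyl carbon joined to C5, and C1 the methylene end of that vinyl group. The ketone carries two vinyl groups that are alike as drawn, and the labels mark the one that reacts. The remaining two atoms, C7 and C8, are the doubly bonded carbons of the cyclobutene, whose two methylene carbons carry no labels.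

Now read along the chain of the ketone: O4 is double-bonded to C5, C5 is single-bonded to C3, and C3 is double-bonded to C1. The two ends of that chain are O4 and C1, and the cyclobutene double bond supplies the two carbons that bridge them. Two bonds form: C1-C7 joins the methylene end to one carbon, and O4-C8 joins the oxygen to the other. No bond breaks. Three double bonds enter the step and one leaves it. C1-C3 drops to a single bond, C5-O4 drops to a single bond, C7-C8 drops to a single bond, and C3-C5 rises to a double bond. The product therefore holds a six-membered ring of O4, C5, C3, C1, C7 and C8, and that ring shares C7-C8 with the four-membered ring of the old cyclobutene. C5 keeps the second vinyl group, and it now also carries the ring oxygen and the new double bond to C3.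

With the structures read, the question is how high the barrier of this step stands.

No structure was relaxed in a solvent: each number there rests on single points at the gas-phase geometries and is set against the gas phase; energies are electronic, at B3LYP-D3(BJ)/def2-SVP, the barrier counted from the complex of the two partners; 0.5 kcal/mol or less counts as about the same. For the closure of C1-C7 and O4-C8, the calculation finds a barrier of 18.9 kcal/mol in the gas phase. In the conductor-like model acetonitrile raises the barrier by 0.4 kcal/mol and toluene raises it by 0.2 kcal/mol: both count as about the same as in the gas phase. In SMD acetonitrile raises the barrier by 0.1 kcal/mol and toluene leaves it unchanged to the tenth of a kcal/mol: both count as about the same as in the gas phase. Which of the two continuum models is used, the conductor-like one or SMD, moves the barrier by no more than 0.5 kcal/mol for either solvent. The charges are IAO charges.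

The labelled atoms are the carbonyl oxygen O4, the carbonyl carbon C5, the vinyl carbons C3 and C1, and the cyclobutene carbons C7 and C8, and at them C1-C7 and O4-C8 form, C3-C5 rises to a double bond, and C1-C3, C5-O4 and C7-C8 drop to single bonds.

At the transition state the labelled atoms bear 0.16 e less charge, signs aside, than at the reactant end of the path. Of every 100 steps computed alike whose labelled atoms bear over 0.10 e less charge, signs aside, at the transition state, acetonitrile in the conductor-like model lowers the barrier in 31, leaves it about the same in 38 and raises it in 31: this step is one of the 38 with about the same barrier; in SMD acetonitrile leaves this step's barrier about the same.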